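Let us start with the groups at the reacting atoms, which you can read straight from the drawing: `C[C:8]#[N+:1][N-:4]/[C:9](C)=[N:6]/c1cccnc1>>C[c:8]1[n:1][n:4][c:9](C)[n:6]1-c1cccnc1`. As drawn, from left to right, this step is a ring closure of an N-imidoyl nitrile imine to a 4H-1,2,4-triazole. What do you have on the left? One open-chain molecule, with five atoms in a row that matter here: C8, N1, N4, C9 and N6. What sits on C8? A methyl group, and a triple bond joins C8 to N1. N1 carries the formal positive charge and N4 the formal negative charge. C9 bears a second methyl group, with a single bond to N4 and a double bond to N6. And on N6? A pyridine ring, attached through one of its carbons. On the right you have one neutral molecule, built around a five-membered ring of three nitrogens and two carbons. Which bond is new? C8-N6 forms, joining the two ends of the row and closing that ring. Which bonds are gone? None breaks. Now draw the ring with localised bonds. N4-C9 rises to a double bond, C9-N6 drops to a single bond, and C8-N1 is a double bond where the reactant has a triple bond. The formal charges on N1 and N4 are absent from that drawing. Each reaction energy is the difference between the reactant and the product, each at its lowest located minimum: what the product side has, less what the reactant side has; in this class one molecule becomes another; the geometries, the harmonic frequencies and the energies all come from one level, B3LYP-D3(BJ)/def2-SVP in the gas phase; free energies are for ideal gases at 298.15 K, each species at 1 atm. The electronic reaction energy of this step, -49.8 kcal/mol, becomes -45.7 kcal/mol in free energy: the correction amounts to +4.1 kcal/mol. Of this correction +1.2 kcal/mol is zero-point energy and thermal enthalpy and +2.9 kcal/mol the entropy term. Taking every class together, over 14,077 computed steps in which one molecule becomes another, none larger than 26 non-hydrogen atoms, the middle one of the corrections is 0.0 kcal/mol; four in five stay between -1.7 kcal/mol and +2.8 kcal/mol; for a step whose class is not counted, that gives: the electronic reaction energy as it stands, margin 2.8 kcal/mol. Counting this class alone, 33 steps give a median correction of +4.6 kcal/mol, four in five between +4.1 kcal/mol and +6.1 kcal/mol; this step lies at the lower end of that range. The finer rule puts the reaction energy in free energy of a further step of the class at its electronic reaction energy plus 4.6 kcal/mol, margin 1.5 kcal/mol, as far as that range reaches from the median; neither margin says how accurate a reaction energy is at this level: each measures the spread of the correction. This step by the coarser rule: -49.8 kcal/mol unchanged, against -45.7 kcal/mol from the calculation, a gap of 4.1 kcal/mol, outside that rule's margin of 2.8 kcal/mol. The class's rule yields -49.8 kcal/mol plus 4.6 kcal/mol, that is -45.2 kcal/mol, and leaves 0.5 kcal/mol to the computed -45.7 kcal/mol: inside the class's margin of 1.5 kcal/mol; on this step the class's rule is the closer of the two. B3LYP-D3(BJ)/def2-SVP puts this step's electronic reaction energy too high: on the same geometries ωB97M-V/def2-TZVP gives -57.4 kcal/mol.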